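`CO[C:8]1=[CH:4][CH:6]=[CH:9]C1.O=C[C:7](F)=[CH2:2]`

Let me start with the bonds. C8-C7 forms. C9-C2 forms. Those two join the five-membered ring of `CO[C:8]1=[CH:4][CH:6]=[CH:9]C1` to the alkene of `O=C[C:7](F)=[CH2:2]`. Inside the diene, C8-C4 drops to a single bond and C6-C9 drops to a single bond. Between them, C4-C6 rises to a double bond. In the other partner, C7-C2 drops to a single bond. I check this against the product `CO[C@@:8]12C[C@@H:9]([CH:6]=[CH:4]1)[CH2:2][C@:7]2(F)C=O`. Yes, the methoxy group stays on C8. The fluorine and the aldehyde group stay on C7. C2 is the methylene end and it goes to C9.

Now the shape. The reacting atoms close a ring of six at the transition state, which is exo, with the aldehyde's carbonyl group s-cis to the reacting C7-C2 double bond.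

What is still open? How high does this saddle point stand? And does one saddle point carry one number, or several?

I fix a convention and stick to it: unless something else is named, an energy here is an electronic energy at ωB97M-V/def2-TZVP on geometries from B3LYP-D3(BJ)/def2-SVP in the gas phase, and a barrier is counted from the separated molecules.

Under that convention the climb comes out as a barrier of 11.0 kcal/mol in electronic energy above the separated molecules at ωB97M-V/def2-TZVP//B3LYP-D3(BJ)/def2-SVP in the gas phase.

Next question. What happens to the number when the geometries stay as they are and only the level is exchanged? Side by side: with the saddle point and the minima on both sides kept as optimised at B3LYP-D3(BJ)/def2-SVP, the barrier in electronic energy above the separated molecules in the gas phase comes to 3.0 kcal/mol at B3LYP-D3(BJ)/def2-SVP, 6.8 kcal/mol at M06-2X/6-31G(d), 9.9 kcal/mol at M06-2X/def2-TZVP and 11.0 kcal/mol at ωB97M-V/def2-TZVP.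

One saddle point, four numbers. I want the distance of each from the geometry's own level. I take the two that I have, one at a time.

The small-basis one comes up now: set against B3LYP-D3(BJ)/def2-SVP, M06-2X/6-31G(d)//B3LYP-D3(BJ)/def2-SVP raises the barrier, counted from the separated molecules, by 3.9 kcal/mol, both in electronic energy in the gas phase.

Then the same functional with the triple-zeta basis: set against B3LYP-D3(BJ)/def2-SVP, M06-2X/def2-TZVP//B3LYP-D3(BJ)/def2-SVP raises the barrier, counted from the separated molecules, by 7.0 kcal/mol, both in electronic energy in the gas phase.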